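`C[C@H:7]1[CH:8]=[C:3](C(F)(F)F)[CH2:5][S:6]1(=O)=O>>C/[CH:7]=[CH:8]\[C:3](C(F)(F)F)=[CH2:5].O=[S:6]=O`

`C[C@H:7]1[CH:8]=[C:3](F)[CH2:5][S:6]1(=O)=O>>C/[CH:7]=[CH:8]\[C:3](F)=[CH2:5].O=[S:6]=O`

As drawn, from left to right, either reaction is a cheletropic loss of sulfur dioxide from a 3-sulfolene to a diene.

Both reactions start from the same frame. Each reactant is a five-membered ring of one sulfur atom and four carbon atoms. Going round the ring, S6 carries two oxygens, C7 carries a methyl group and one hydrogen and is a stereocentre, C8 carries one hydrogen and is double-bonded to C3, and C5 is a methylene carbon joined back to S6. Two bonds break, C7-S6 and C5-S6, and the sulfur leaves with both its oxygens. In the carbon chain that remains, C7-C8 rises to a double bond, C3-C5 rises to a double bond, and C8-C3 drops to a single bond. The one group that changes stands on C3: a trifluoromethyl group in the trifluoromethyl member, a fluorine atom in the fluoro member. C3 has no bond to sulfur. It stands next to C5, which loses its bond to S6, and it is two bonds from S6 by way of C5. The products are sulfur dioxide and a diene whose chain runs C5, C3, C8, C7, with the varied group on C3 and the methyl group on C7.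

No structure is optimised anew for the other kind of energy: geometries and harmonic frequencies are those of B3LYP-D3(BJ)/def2-SVP; no lower barrier is named where the two lie within 1.0 kcal/mol; the numbers compared are barriers at B3LYP-D3(BJ)/def2-SVP in the gas phase; the zero of both barriers is the reactant at its lowest located minimum; a zero-point-corrected energy holds the electronic energy and the zero-point energy of the harmonic vibrations.

In electronic energy the barrier is 24.0 kcal/mol for the trifluoromethyl member and 21.6 kcal/mol for the fluoro member, a gap of 2.4 kcal/mol with the fluoro member as the lower.

The trifluoromethyl member comes to a barrier of 21.9 kcal/mol in the zero-point-corrected energy, the fluoro member to one of 19.4 kcal/mol, a gap of 2.5 kcal/mol with the fluoro member as the lower.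

With the change of the kind of energy the trifluoromethyl member's barrier moves by -2.1 kcal/mol and the fluoro member's by -2.2 kcal/mol; the gap between the two, counted as the fluoro member's barrier less the trifluoromethyl member's, changes from -2.4 kcal/mol to -2.5 kcal/mol, by 0.1 kcal/mol.

For the 397 pairs counted in this class, which 293 reactions make up, a single barrier moves by a median of 1.9 kcal/mol, the gap of a pair by a median of 0.2 kcal/mol, signs left aside; eight of ten gaps stay within 0.3 kcal/mol; counted over the 225 pairs whose gap is called in electronic energy: the same order in the zero-point-corrected energy in 211, the other order in none, too close to call in 14; this pair is one of those counted.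

Turning to a further pair of the class, carry the gap over from electronic energy to the zero-point-corrected energy unchanged and allow 0.3 kcal/mol, which covers eight cases of ten; against a gap's 0.2 kcal/mol, a barrier's own median move is 1.9 kcal/mol: twice as much or more; these numbers are on the change of the kind of energy alone, not on how true the harmonic treatment is.

This pair's own move of the gap, 0.1 kcal/mol, lies within the 0.3 kcal/mol that covers eight cases of ten; the fluoro member has the lower barrier in electronic energy and in the zero-point-corrected energy alike: the order holds.

How often such an estimate holds was counted on some computed cases of the class; for further cases it may hold less often.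

With the geometries unchanged, a better level, ωB97M-V/def2-TZVP, gives electronic barriers of 38.7 kcal/mol for the trifluoromethyl member and 36.2 kcal/mol for the fluoro member.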